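`Fc1cccc([C:1]#[N+:6][O-:8])c1.COC(=O)[C:2]#[C:5]C(F)(F)F`

C1-C5 and O8-C2 are the two bonds to be made in `Fc1cccc([C:1]#[N+:6][O-:8])c1.COC(=O)[C:2]#[C:5]C(F)(F)F>>COC(=O)[c:2]1[o:8][n:6][c:1](-c2cccc(F)c2)[c:5]1C(F)(F)F`. The step drawn here, read from left to right, is a 1,3-dipolar cycloaddition of a nitrile oxide to an alkyne. Nothing has to be broken outright, as drawn: the other changes are losses of bond order between atoms that stay joined.

The nitrile oxide is `[O-:8][N+:6]#[C:1]c1cccc(F)c1`. Its carbon, C1, carries a benzene ring with a fluorine meta to the point of attachment. C1 is triple-bonded to N6, which has a formal plus charge, and N6 holds O8, which has a formal minus charge. The alkyne is `COC(=O)[C:2]#[C:5]C(F)(F)F`. Its two carbons, C2 and C5, are joined by a triple bond and neither bears a hydrogen. C2 carries a methyl ester group, attached through the carbonyl carbon, and C5 carries a trifluoromethyl group. The two ends of the alkyne are therefore different, and the drawing pairs them in one particular way: O8 goes to the ester-bearing C2, and C1 goes to the trifluoromethyl-bearing C5.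

In making those two bonds, C1-N6 drops to a double bond and C5-C2 drops to a double bond. The benzene ring, the ester group and the trifluoromethyl group carry no labelled atoms, and their own bonds stay as they are.

The product, `COC(=O)c1onc(-c2cccc(F)c2)c1C(F)(F)F`, has a new five-membered ring with no formal charges. The ester group stands on the ring carbon next to oxygen, the fluorinated benzene ring on the ring carbon next to nitrogen, and the trifluoromethyl group on the carbon between them.

The geometries come from B3LYP-D3(BJ)/def2-SVP; the barriers, electronic energies in the gas phase, count from the separated molecules. -7.8 kcal/mol: by so much this step's barrier moves from B3LYP/def2-SVP, 13.3 kcal/mol, to B3LYP-D3(BJ)/def2-SVP, 5.5 kcal/mol. Its class, 117 steps computed alike, has a median of -6.8 kcal/mol for that change, with eight of ten from -8.5 kcal/mol to -5.2 kcal/mol: this step lies inside that span. What to allow for on a next step of this class computed alike: 1.7 kcal/mol around the barrier at B3LYP/def2-SVP with the class's median added, as in eight of ten or more of these steps. For this step too the sum came within the allowance: 6.5 kcal/mol, 1.0 kcal/mol from its barrier at B3LYP-D3(BJ)/def2-SVP; without the median added the miss is 7.8 kcal/mol; this step is one of the 117 steps counted.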